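In the reaction as drawn, `C=C[CH:4]=[C:3]=O.C1CO[CH:9]=[CH:6]C1>>C=C[C@@H:4]1[C:3](=O)[C@H:6]2CCCO[C@@H:9]12`, a vinyl group sits on C4 of the ketene and a ring oxygen sits on C9 of the alkene. The step drawn here, read from left to right, is a [2+2] cycloaddition of a ketene with an alkene to a cyclobutanone. The ketene `C=C[CH:4]=[C:3]=O` has cumulated double bonds: C4 is doubly bonded to C3, and C3 is doubly bonded to the oxygen. C3 bears no hydrogen, while C4 bears one hydrogen and the vinyl group. The alkene `[CH:6]1=[CH:9]OCCC1` is a six-membered ring of five carbons and one oxygen, and its only carbon-carbon double bond lies between C6 and C9. Each of these two atoms bears one hydrogen. C9 is attached to the ring oxygen and C6 to a methylene group, and a chain of three methylene groups links C6 back to that oxygen. Two bonds form: C4-C9 joins the vinyl-bearing ketene carbon to the oxygen-bearing alkene carbon, and C3-C6 joins the central ketene carbon to the other alkene carbon. C4-C3 drops to a single bond, and C6-C9 drops to a single bond. The product `C=C[C@@H:4]1[C:3](=O)[C@H:6]2CCCO[C@@H:9]12` contains a new four-membered ring of C3, C4, C9 and C6, fused to the six-membered ring along C6-C9. C3 is now a ketone carbon bonded to C4 and C6. C4 bears hydrogen and the vinyl group, C6 bears hydrogen, and C9 bears hydrogen and the ring oxygen. The drawing specifies the configuration at C4, C6 and C9, which are three stereocentres. On geometries from B3LYP-D3(BJ)/def2-SVP throughout: electronic energies in the gas phase, with barriers from the separated molecules. This step's barrier is 18.0 kcal/mol at B3LYP/def2-SVP and 11.6 kcal/mol at B3LYP-D3(BJ)/def2-SVP: it moves by -6.4 kcal/mol. For that change the class's median is -6.1 kcal/mol over 86 steps computed alike; eight of ten lie between -7.0 kcal/mol and -5.3 kcal/mol; this step lies inside that span. What to allow for on a next step of this class computed alike: 0.9 kcal/mol around the barrier at B3LYP/def2-SVP with the class's median added, as in eight of ten or more of these steps. For this step the sum is 11.9 kcal/mol and the barrier at B3LYP-D3(BJ)/def2-SVP 11.6 kcal/mol: 0.3 kcal/mol apart, within the allowance.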